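`[cH:10]1[c:3](-[c:6]2[c:2]3c(cc[cH:4]2)ccc[cH:1]3)[n:5]2[n:7]c(c(C#N)c2nc1)-c1ccccc1`

The moving part is the bond C3-C6, which links a fused bicycle to a naphthalene in `[cH:10]1[c:3](-[c:6]2[c:2]3c(cc[cH:4]2)ccc[cH:1]3)[n:5]2[n:7]c(c(C#N)c2nc1)-c1ccccc1`. N5 sits at the ring fusion of the bicycle, and C3 is bonded to it. The ring holding N7, which is bonded to N5, carries a phenyl group on the carbon next to N7 and a nitrile on the carbon beyond that. On the naphthalene, H1 sits on the carbon bonded to C2. No bond forms or breaks: this is a turn about the bond that joins two aromatic rings, through the plane. Around C3-C6, C2 belongs to a fused ring, C4 bears a hydrogen, N5 belongs to a fused ring and C10 bears a hydrogen. The source of both energies and geometries is a neural network potential, OrbMol v2. Going through the plane brings N5 past C4 and C10 past C2.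

Working from the drawing alone, the forecaster placed the worst contact on the side where C10 faces C2, with H10 driven into the peri hydrogen H1 in the flat form, and expected this contact to supply most of the barrier. It was judged akin to the worst contact in a phenylnaphthalene, though slightly relieved by splaying bonds and buckling rings. The opposite side seemed much milder, as N5 carried no hydrogen and the wide external angles of its ring pulled N7 back, leaving H4 facing only a nitrogen framework. The lone pair on N7 was even thought to offer H4 a weak attraction. Conjugation between a donor naphthalene and an acceptor ring was taken to favour some flattening, yet the peri contact was still thought to force a strong twist at the minimum, a little less than in a fully hydrogen-flanked phenylnaphthalene. The barrier through the plane was therefore placed at a moderate height, beneath that of a phenylnaphthalene but well above that of a simple biaryl.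

The calculation followed the turn from the outset through the top to the finish. The twist about C3-C6 goes from about 60° through 11° at the top to about 60°. The forecast of 57° for the twist at the start was about 3° too narrow. The torsion N5-C3-C6-C2 measures 165° at the top. Where N5 passes C4, N7···H4 closes to 1.98 Å at the top. At the top, where C10 meets C2, H10···H1 is down to 1.59 Å. C3-C6 reads 1.50 Å at the top, against 1.48 Å at the outset and 1.48 Å at the finish. The angle C3-C6-C4 moves from 119° through 118° at the top to 119°.

Values are gas-phase electronic energy, measured from the starting minimum, if nothing else is said. The path crosses a saddle point 15.5 kcal/mol above the start in electronic energy. The path was traced from one starting conformer. The same crossing presents a barrier of 16.3 kcal/mol in free energy at 298 K, low modes treated after Grimme. For the barrier in electronic energy the forecast came to 7.0 kcal/mol, 8.5 kcal/mol too low. The potential approximates ωB97M-V/def2-TZVPD. The end lies at 0.1 kcal/mol in electronic energy against the start, which counts as level. In free energy at 298 K, end minus start is -0.3 kcal/mol. The passage with N5 facing C2 was not computed.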